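Which bonds have to be made and which broken in `CC(=O)[CH:1](C(C)=O)[CH2:6][S@@:2](C)=[O:7]>>CC(=O)[C:1](C(C)=O)=[CH2:6].C[S:2][OH:7]`?

The step drawn here, read from left to right, is a sulfoxide syn elimination.

H1-O7 has to form, and H1-C1 and C6-S2 have to break. Start with the atoms of the reactant, one open-chain molecule. C1 is a saturated carbon with four substituents: H1, two acetyl groups and the methylene carbon C6. C1 stands between the carbonyl carbons of those two acetyl groups. C6 carries two hydrogens and is bonded to C1 and to S2. S2 is the stereocentre as drawn: it carries C6, a methyl group and O7, and O7 is drawn doubly bonded to it. H1 and S2 therefore stand on neighbouring carbons, and O7 is the atom on sulfur that receives H1. Breaking C6-S2 divides the reactant into two molecules. One of them is `[CH2:6]=[C:1](C(C)=O)C(C)=O`, where C1-C6 rises to a double bond: C1 now bears the two acetyl groups and C6, and C6 is a terminal methylene. The other is `C[S:2][OH:7]`, methanesulfenic acid, where S2 bears the methyl group and O7 by single bonds, and O7 bears the former H1.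

Both barriers start from the reactant at its lowest located minimum; B3LYP-D3(BJ)/def2-SVP is the level of geometries, harmonic frequencies and energies alike; the gas is ideal, 1 atm, 298.15 K; in this class one molecule passes through the saddle point. From electronic to Gibbs free energy a barrier adds three changes: zero-point energy, thermal enthalpy, and entropy times minus the temperature. This step's barrier is 10.6 kcal/mol in electronic energy and 7.9 kcal/mol in free energy: a correction of -2.7 kcal/mol. Over 127 counted steps of the class: a median correction of -4.1 kcal/mol, -5.0 kcal/mol to -3.4 kcal/mol for four in five; this step's correction lies over that range. To estimate a further step of this class, take 4.1 kcal/mol off its electronic barrier and expect to be within 0.9 kcal/mol, as for at least four in five counted steps. Tried on this step: 10.6 kcal/mol with 4.1 kcal/mol taken off comes to 6.5 kcal/mol; the calculation gives 7.9 kcal/mol: 1.4 kcal/mol off, outside the margin. The def2-SVP basis is too small for the bonds of oxidised sulfur. B3LYP-D3(BJ)/def2-SVP puts this step's electronic barrier too low: on the same geometries ωB97M-V/def2-TZVP gives 18.4 kcal/mol.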